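As drawn, `C[C:7]1=[N:4][NH:5]1` is a three-membered ring of one carbon and two nitrogens. C7 carries a methyl group and is doubly bonded to N4, and N5, bonded to both, carries H5. The partner `C[CH:6]=[CH2:1]` is an alkene with an unsubstituted methylene end, C1, and an internal carbon, C6, that bears a methyl group. In the product `C[C:7]1([CH:6](C)[CH3:1])[N:4]=[N:5]1` the ring carbon C7 has acquired an isopropyl group, and the double bond of the ring sits between the two nitrogens. Reading reactants against product, C1-H5 forms, C7-C6 forms and N5-H5 breaks. C7-N4 drops to a single bond, N4-N5 rises to a double bond, and C6-C1 drops to a single bond.

The forecaster pictured H5, N5, N4, C7, C6 and C1 as a cyclic array, and it reasoned that the change would therefore pass through one transition state with no intermediate. The forecaster judged the reactant ring to be a disfavoured tautomer, so the step should release much energy and the barrier should lie below that of an ordinary ene reaction of an unactivated alkene. On timing, the forecaster reasoned that the nitrogen-hydrogen bond is polarised and that the alkene acts as the nucleophilic partner, so H5 would move toward C1 before the carbon-carbon bond developed. The release of energy should pull the transition state toward the reactant side, but the forecaster thought that the reorganisation of six atoms would keep it central.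

Two conventions are needed for what the calculation adds. On energies, barriers are counted from the complex of the two partners; unless something else is named they are given in electronic energy, in the gas phase, at B3LYP-D3(BJ)/def2-SVP. On bonding, by bond order is meant the Wiberg bond order in the IAO basis.

The path is followed from the reactant end, and the quantities to watch are the two forming contacts and the bond from N5 to H5. At a point on the climb, 23% into the stretch of the path in which the bonds change, the electronic energy at B3LYP-D3(BJ)/def2-SVP in the gas phase stands at 20.3 kcal/mol above the complex of the two partners; C1-H5 is 1.88 Å long (bond order 0.07), C7-C6 is 2.22 Å long (0.19), N5-H5 is 1.05 Å long (0.85).

The next question is where the summit lies and how high it is. As to location, the transition state comes at 44% of the stretch of the path in which the bonds change. The height of the summit is a 24.4 kcal/mol barrier in electronic energy above the complex of the two partners at B3LYP-D3(BJ)/def2-SVP in the gas phase. On the same geometries, a single-point evaluation yields a 31.6 kcal/mol barrier in electronic energy above the complex of the two partners at ωB97M-V/def2-TZVP//B3LYP-D3(BJ)/def2-SVP in the gas phase. For the height, the blind forecast of 24.0 kcal/mol for the barrier in electronic energy above the complex of the two partners at B3LYP-D3(BJ)/def2-SVP in the gas phase was 0.4 kcal/mol too low, which counts as a hit. With regard to the place of the summit, the blind forecast that the transition state would be central does not hold: judged by how far the bond changes have come, the transition state is early.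

Beyond the summit, what remains to inspect is where H5 stands between its two partners and how the carbon-carbon contact has developed. On the far slope, 77% into the stretch of the path in which the bonds change, the electronic energy at B3LYP-D3(BJ)/def2-SVP in the gas phase stands at 7.4 kcal/mol below the complex of the two partners; C1-H5 is 1.14 Å long (bond order 0.80), C7-C6 is 1.79 Å long (0.85), N5-H5 is 1.59 Å long (0.14).

What can be stated about the sequence of the bond changes is limited to one pair: along the path N5-H5 lags behind C7-C6. The blind forecast that C1-H5 would change before C7-C6 along the path is one that the numbers lean against: the bond orders put C7-C6 ahead, though the lead is not wide enough on every measure for a firm call. On the form of the profile as a whole, the forecast that the path would run in one stage holds: the path has a single stage.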